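Student: Given `CN=[C:2]=[N:9]Cc1ccccc1.C[C:6](=[O:1])[OH:4]>>C/N=[C:2](/[NH:9]Cc1ccccc1)[O:1][C:6](C)=[O:4]`, how high is the barrier, and what does the transition state look like?

Tutor: The forecaster pictured a closed ring through C2, N9, H4, O4, C6 and O1 on seeing these structures. The step drawn here, read from left to right, is an addition of a carboxylic acid to a carbodiimide over a ring of six, giving the O-acylisourea. Partner A is `CN=[C:2]=[N:9]Cc1ccccc1`, which bears C2 and N9, and partner B is `C[C:6](=[O:1])[OH:4]`, which bears O1, O4, H4 and C6.

Let us read the drawing slowly. C2 stands between two nitrogens, one with a methyl group and N9 with a benzyl group. In partner B, C6 carries a methyl group, the carbonyl oxygen O1 and the hydroxyl oxygen O4, and O4 carries H4. Two bonds must form, N9-H4 and C2-O1, and one must break, O4-H4. In the same step N9-C2 drops to a single bond, C6-O4 rises to a double bond and O1-C6 drops to a single bond.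

The forecaster reasoned that this ring would allow a nearly straight proton transfer. It argued that the lone pair of O1 should overlap well with the central carbon. The forecaster judged that C2 would be strongly electrophilic between its two nitrogens. It assumed that partner B would already point H4 at N9 in the complex of the two partners. The forecaster thought that the entropic price should largely be paid before the transition state. From all this one would expect the barrier to be held down.

The forecaster reasoned that N9 would become basic only as C2-O1 developed. It expected the proton transfer to be somewhat less advanced than that carbon-oxygen bond. H4 should therefore still stand nearer O4 than N9. The forecaster concluded that the transition state would sit centrally between the complex and the product.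

Now to the calculation. Its saddle point has a single imaginary frequency of 416i cm-1, and the path runs in one stage. A word on the convention comes next: energies are given in free energy (harmonic, 1 atm) at ωB97M-V/def2-TZVP//B3LYP-D3(BJ)/def2-SVP in the gas phase, unless something else is named, and a barrier is counted from the complex of the two partners. The climb to the saddle point comes out as a barrier in free energy (harmonic, 1 atm) above the complex of the two partners at ωB97M-V/def2-TZVP//B3LYP-D3(BJ)/def2-SVP in the gas phase that comes to 15.3 kcal/mol. The blind forecast of 14.0 kcal/mol for the barrier in free energy (harmonic, 1 atm) above the complex of the two partners at ωB97M-V/def2-TZVP//B3LYP-D3(BJ)/def2-SVP in the gas phase was 1.3 kcal/mol too low, which counts as a hit. Over the whole path, the step has a reaction energy in free energy (harmonic, 1 atm) between the minima at the two ends of the path at ωB97M-V/def2-TZVP//B3LYP-D3(BJ)/def2-SVP in the gas phase that comes to -6.0 kcal/mol.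

The proton comes next, and its landing place on N9 is the spot to begin with. The path ends with N9-H4 measuring 1.02 Å at the product end of the path, and the optimised saddle point has N9-H4 measuring 1.15 Å at the transition state. The forecast of 1.45 Å for N9-H4 was 0.30 Å too long. On the oxygen side, the path starts with O4-H4 measuring 0.99 Å at the reactant end of the path, and the same saddle point has O4-H4 measuring 1.37 Å at the transition state. The forecast of 1.12 Å for O4-H4 was 0.25 Å too short. The remaining drawn bond closes the path with C2-O1 measuring 1.41 Å at the product end of the path, and the saddle point has C2-O1 measuring 2.11 Å at the transition state.

How far has each bond come by the saddle point? By bond order is meant the Wiberg bond order in the IAO basis, by charge the IAO charge, at B3LYP-D3(BJ)/def2-SVP. The three drawn bonds stand at N9-H4 with a bond order of 0.58 at the transition state, O4-H4 with a bond order of 0.29 and C2-O1 with a bond order of 0.22. Around the carboxyl carbon and C2, the structure has C6-O4 with a bond order of 1.42, O1-C6 with a bond order of 1.47 and N9-C2 with a bond order of 1.47. N9-H4 stands at 63% of its change in bond order, and O4-H4 stands at 63% of its change in bond order. C2-O1 stands at 24% of its change in bond order. The blind forecast that the proton transfer would be less advanced than C2-O1 does not hold: the proton transfer is ahead. Charge has moved between the partners as well: partner A has given up 0.24 e of charge at the transition state, and partner B has taken up 0.24 e of charge at the transition state. On average the three forming and breaking bonds stand at 50% of their change in bond order at the transition state. The blind forecast that the transition state would be central holds: the transition state is central.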